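`Br/[CH:6]=[CH:3]/[CH:2]=[CH2:5].C/[CH:9]=[CH:8]/C=O`

Question: how far does the barrier of one reaction step differ from level to level of theory?

The ring in which the bonds change holds the six reacting atoms C5, C2, C3, C6, C8 and C9 at the saddle point of the step `Br/[CH:6]=[CH:3]/[CH:2]=[CH2:5].C/[CH:9]=[CH:8]/C=O>>C[C@H:9]1[CH2:5][CH:2]=[CH:3][C@H:6](Br)[C@@H:8]1C=O`. As drawn, from left to right, this step is a Diels-Alder reaction.

The open chain `[CH2:5]=[CH:2]/[CH:3]=[CH:6]/Br` ends in C5, a methylene end, and in C6, which bears the bromine. In `C/[CH:9]=[CH:8]/C=O`, C9 bears the methyl group and C8 bears the formyl group. Two bonds form, C5-C9 and C6-C8. C2-C3 rises to a double bond, while C5-C2, C3-C6 and C9-C8 each drop to a single bond. The product as drawn is a ring of six carbons with its double bond at C2-C3, and C6, C8 and C9 are its stereocentres. The transition state is endo, with the formyl group s-cis to the reacting C9-C8 double bond. The saddle point and the minima on both sides were optimised at B3LYP-D3(BJ)/def2-SVP, and every other level is a single point on those geometries.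

Which way does each other level shift this barrier, and by how much? What height does the barrier have at each level? What reaction energy belongs to each?

The setting, unless another is named: electronic energy, B3LYP-D3(BJ)/def2-SVP, the gas phase, with a barrier measured from the separated molecules. The first of the other levels keeps the basis set of the optimisation: going from B3LYP-D3(BJ)/def2-SVP to B3LYP/def2-SVP//B3LYP-D3(BJ)/def2-SVP, in electronic energy in the gas phase, raises the barrier, counted from the separated molecules, by 11.3 kcal/mol. Next comes a level with another functional and another basis set: going from B3LYP-D3(BJ)/def2-SVP to M06-2X/def2-TZVP//B3LYP-D3(BJ)/def2-SVP, in electronic energy in the gas phase, raises the barrier, counted from the separated molecules, by 6.1 kcal/mol. The third level also differs in both: going from B3LYP-D3(BJ)/def2-SVP to PBE0-D3(BJ)/def2-TZVP//B3LYP-D3(BJ)/def2-SVP, in electronic energy in the gas phase, raises the barrier, counted from the separated molecules, by 1.7 kcal/mol.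

Now the barriers themselves. The optimisation's own level gives a barrier of 11.5 kcal/mol in electronic energy above the separated molecules at B3LYP-D3(BJ)/def2-SVP in the gas phase. The calculation then has a barrier of 22.8 kcal/mol in electronic energy above the separated molecules at B3LYP/def2-SVP//B3LYP-D3(BJ)/def2-SVP in the gas phase. Then comes a barrier of 17.6 kcal/mol in electronic energy above the separated molecules at M06-2X/def2-TZVP//B3LYP-D3(BJ)/def2-SVP in the gas phase, and the last of the single points yields a barrier of 13.2 kcal/mol in electronic energy above the separated molecules at PBE0-D3(BJ)/def2-TZVP//B3LYP-D3(BJ)/def2-SVP in the gas phase.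

Now the reaction energies, taken in the same order of levels. The optimisation's own level gives a -42.1 kcal/mol reaction energy in electronic energy between the separate, relaxed molecules of the two sides at B3LYP-D3(BJ)/def2-SVP in the gas phase. The calculation then has a -31.6 kcal/mol reaction energy in electronic energy between the separate, relaxed molecules of the two sides at B3LYP/def2-SVP//B3LYP-D3(BJ)/def2-SVP in the gas phase. Then comes a -40.4 kcal/mol reaction energy in electronic energy between the separate, relaxed molecules of the two sides at M06-2X/def2-TZVP//B3LYP-D3(BJ)/def2-SVP in the gas phase, and the last of the single points yields a -44.1 kcal/mol reaction energy in electronic energy between the separate, relaxed molecules of the two sides at PBE0-D3(BJ)/def2-TZVP//B3LYP-D3(BJ)/def2-SVP in the gas phase.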